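In `CC(C)C/[CH:5]=[CH:4]/[CH2:7][SiH2:6]C>>CC(C)C[C@H:5]([SiH2:6]C)[CH:4]=[CH2:7]`, the silicon atom Si6 carries a methyl group and two hydrogens and is attached to the methylene carbon C7. C7 is joined to C4, and C4 is double-bonded to C5, which bears an isobutyl group and a hydrogen. As drawn, from left to right, this step is a 1,3-silyl shift of an allylsilane. Comparing the two sides, Si6-C5 forms and Si6-C7 breaks. C4-C5 drops to a single bond. C7-C4 rises to a double bond. The product carries silicon, the isobutyl group, a vinyl group and a hydrogen on the stereocentre C5, and C7 has become a terminal methylene end.

Several things stay open from the drawing alone. How far does silicon stand from each of the two carbons at the saddle point? Does charge shift on silicon and on C5, the carbon that receives it? How high is the climb, and where does the step end?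

The two ends of the path give an Si6-C7 distance of 1.90 Å at the reactant end of the path and an Si6-C5 distance of 1.91 Å at the product end of the path. The saddle point shows lengths of 2.32 Å for Si6-C5 and 2.34 Å for Si6-C7 at the transition state. Here bond orders are Wiberg bond orders in the IAO basis and charges are IAO charges, at B3LYP-D3(BJ)/def2-SVP. Which of the two bonds at Si6 has come further? The optimised structure has Si6-C5 with a bond order of 0.27 at the transition state and Si6-C7 with a bond order of 0.26. Within the three-carbon unit it has C7-C4 with a bond order of 1.28 and C4-C5 with a bond order of 1.29. Si6-C5 stands at 29% of its change in bond order, and Si6-C7 stands at 74% of its change in bond order. Si6-C7 is further along than Si6-C5 at the transition state, with a synchronicity of 0.57 at the transition state. The two forming and breaking bonds have made 52% of their change in bond order on average at the transition state, and the saddle point is central. Along the path the bonds change in one stage.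

On the charges, the silicon atom pairs Si6 with a charge of 0.80 e at the reactant end of the path with Si6 with a charge of 0.89 e at the transition state. The receiving carbon pairs C5 with a charge of -0.14 e at the reactant end of the path with C5 with a charge of -0.27 e at the transition state.

The energies remain. Barriers are counted from the minimum at the reactant end of the path; unless something else is named they are given in electronic energy, in the gas phase, at ωB97M-V/def2-TZVP//B3LYP-D3(BJ)/def2-SVP. The calculation gives a barrier in electronic energy above the minimum at the reactant end of the path at ωB97M-V/def2-TZVP//B3LYP-D3(BJ)/def2-SVP in the gas phase that comes to 47.3 kcal/mol. The path closes with a 4.1 kcal/mol reaction energy in electronic energy between the minima at the two ends of the path at ωB97M-V/def2-TZVP//B3LYP-D3(BJ)/def2-SVP in the gas phase.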